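What happens to the atoms in this step, and what does its barrier come to?

Start with the groups on the reacting atoms, as they stand in the drawing: `C[C:7](=[CH2:4])[C:1](C(F)(F)F)=[N+:3]=[N-:9]>>C[C:7]1=[C:1](C(F)(F)F)[N:3]=[N:9][CH2:4]1`. C1 bears a trifluoromethyl group. Its neighbour C7 bears a methyl group, and neither of these two carbons carries a hydrogen. C4 is a methylene end with two hydrogens, joined to C7 by a double bond. Beyond C1 lies the diazo unit, a chain of two nitrogens: N3 is bonded to C1 and carries a formal positive charge, and N9 is the terminal atom and carries a formal negative charge.

As drawn, from left to right, this step is a 1,5-electrocyclisation of a vinyldiazo compound to a 3H-pyrazole.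

Read the reactant as an open chain of five heavy atoms in a row: C4, C7, C1, N3, N9. Its two ends are C4 and N9, and the reactant has no bond between them. The trifluoromethyl and methyl groups lie off this chain, and each stays on its carbon throughout the step. The new bond is C4-N9, which forms between the two ends of the chain and closes it. C4-C7 drops to a single bond. C7-C1 rises to a double bond, and C1-N3 drops to a single bond. What is new in the product is a five-membered ring holding C7, C1, N3, N9 and C4, neutral at every atom, with C1 bearing its trifluoromethyl group on a ring double bond and C4 standing as a ring methylene between C7 and N9.

Counted from the reactant at its lowest located minimum; in this class one molecule passes through the saddle point; all at B3LYP-D3(BJ)/def2-SVP in the gas phase, the geometries and harmonic frequencies too. Zero-point energy is what a molecule's vibrations keep at absolute zero; a barrier takes in its change from starting point to saddle point. In electronic energy 25.4 kcal/mol, with zero-point energy 24.4 kcal/mol: this reaction's correction comes to -1.0 kcal/mol. Over 57 counted reactions of the class: a median of -1.0 kcal/mol, -1.2 kcal/mol to -0.8 kcal/mol for four in five. A margin of 0.2 kcal/mol around the electronic barrier less 1.0 kcal/mol took in at least four in five of these reactions: keep it for a further reaction. 25.4 kcal/mol less 1.0 kcal/mol leaves 24.4 kcal/mol; computed: 24.4 kcal/mol; the gap, 0.0 kcal/mol, lies inside the margin.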